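I start with the drawing: `C=CC[N:5]=[N+:9]=[N-:1].FC(F)(F)OC[C:6]#[CH:4]>>C=CC[n:5]1[n:9][n:1][cH:4][c:6]1COC(F)(F)F`. N5 carries an allyl group through its methylene. N1 is the terminal nitrogen, and N9 sits between N5 and N1. On the other partner, C4 is the alkyne end that bears hydrogen. C6 carries a methylene, and that methylene holds the oxygen of the trifluoromethoxy group. Two bonds form, N5-C6 and N1-C4. The product has a five-membered ring, with the allyl group and the trifluoromethoxy arm on neighbouring ring atoms.

As drawn, from left to right, this step is a 1,3-dipolar cycloaddition of an azide to an alkyne.

One saddle point lies between these two ends. I want its barrier, and several things are open. From where do I count it? What becomes of the number on the same geometries at another level? What does a continuum medium do to it?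

I fix the convention now: the level here is ωB97M-V/def2-TZVP//B3LYP-D3(BJ)/def2-SVP in the gas phase and the kind of energy electronic energy, save where another is named; a barrier is measured from the separated molecules. The calculation puts the step at a 16.0 kcal/mol barrier at ωB97M-V/def2-TZVP//B3LYP-D3(BJ)/def2-SVP in the gas phase, in electronic energy, above the separated molecules.

The two partners also form a complex, and that minimum is a zero of its own. From there the same saddle point carries a 21.3 kcal/mol barrier at ωB97M-V/def2-TZVP//B3LYP-D3(BJ)/def2-SVP in the gas phase, in electronic energy, above the complex of the two partners.

Now I ask how far apart the two zeros lie on the level of the geometries. Counted from the complex of the two partners the barrier in electronic energy at B3LYP-D3(BJ)/def2-SVP in the gas phase is 7.8 kcal/mol higher than counted from the separated molecules. One caution: in a basis of this size each partner borrows the other's basis functions once the two are close, which lowers the complex and the transition state by a few kcal/mol against the separated molecules (basis-set superposition).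

Next comes the level. I keep the geometries and change the energy evaluation. The barrier in electronic energy above the separated molecules in the gas phase, always with the saddle point and the minima on both sides as optimised at B3LYP-D3(BJ)/def2-SVP, comes to 9.2 kcal/mol at B3LYP-D3(BJ)/def2-SVP, 16.9 kcal/mol at B3LYP/6-31G(d), 15.2 kcal/mol at M06-2X/6-311+G(d,p), 18.3 kcal/mol at M06-2X/def2-TZVP and 16.0 kcal/mol at ωB97M-V/def2-TZVP.

I take the shifts one at a time. Set against B3LYP-D3(BJ)/def2-SVP, B3LYP/6-31G(d)//B3LYP-D3(BJ)/def2-SVP raises the barrier, counted from the separated molecules, by 7.7 kcal/mol, both in electronic energy in the gas phase. The same comparison again: set against B3LYP-D3(BJ)/def2-SVP, M06-2X/6-311+G(d,p)//B3LYP-D3(BJ)/def2-SVP raises the barrier, counted from the separated molecules, by 6.0 kcal/mol, both in electronic energy in the gas phase. And once more: set against B3LYP-D3(BJ)/def2-SVP, M06-2X/def2-TZVP//B3LYP-D3(BJ)/def2-SVP raises the barrier, counted from the separated molecules, by 9.1 kcal/mol, both in electronic energy in the gas phase.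

The medium comes last, one continuum at a time. Going from the gas phase to a conductor-like polarizable continuum model of acetonitrile at B3LYP-D3(BJ)/def2-SVP, in electronic energy, raises the barrier, counted from the separated molecules, by 2.6 kcal/mol. I switch the solvent: going from the gas phase to a conductor-like polarizable continuum model of toluene at B3LYP-D3(BJ)/def2-SVP, in electronic energy, raises the barrier, counted from the separated molecules, by 1.5 kcal/mol. One comparison remains: going from the gas phase to the SMD (solvation model based on density) continuum model of toluene at B3LYP-D3(BJ)/def2-SVP, in electronic energy, moves the barrier, counted from the separated molecules, by 0.1 kcal/mol, which counts as about the same.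

Where does the step lead? The step has a reaction energy of -70.4 kcal/mol at B3LYP-D3(BJ)/def2-SVP in the gas phase, in electronic energy, between the minima at the two ends of the path. It also has a reaction energy of -72.0 kcal/mol at ωB97M-V/def2-TZVP//B3LYP-D3(BJ)/def2-SVP in the gas phase, in electronic energy, between the minima at the two ends of the path.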